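Before any number is trusted, look at what is drawn. The diene `C[C:8]1=[CH:5][CH:4]=[CH:1]C1` is a ring of five carbon atoms; C8 carries a methyl group, while C5, C4 and C1 each carry a hydrogen, and one methylene group joins C8 to C1. The alkene `NC(=O)[CH:9]=[CH2:7]` has an unsubstituted methylene end, C7, and beside it C9, which bears the primary amide group. The whole step is `C[C:8]1=[CH:5][CH:4]=[CH:1]C1.NC(=O)[CH:9]=[CH2:7]>>C[C@:8]12C[C@H:1]([CH:4]=[CH:5]1)[C@@H:9](C(N)=O)[CH2:7]2`.

What has to change? C8-C7 forms and C1-C9 forms, giving the bicyclic product `C[C@@:8]12[CH:5]=[CH:4][C@@H:1](C1)[C@@H:9](C(N)=O)[CH2:7]2`. C8-C5 drops to a single bond, C4-C1 drops to a single bond, and C7-C9 drops to a single bond. C5-C4 rises to a double bond. The methyl-bearing carbon C8 is thus joined to the bare end C7, and C1 to the amide-bearing C9. At the saddle point the reacting atoms form a ring of six atoms, with the diene s-cis, and the approach is exo.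

How high is the barrier, and against what is it counted? A convention has to be fixed, and it is this: energies are given in electronic energy at B3LYP-D3(BJ)/def2-SVP in the gas phase, unless something else is named, and a barrier is counted from the separated molecules. The saddle point and the minima on both sides were optimised at B3LYP-D3(BJ)/def2-SVP; every other level named below is a single point on those geometries. At the geometry's own level the calculation finds a barrier of 7.4 kcal/mol in electronic energy above the separated molecules at B3LYP-D3(BJ)/def2-SVP in the gas phase. What lies on the product side? The same treatment yields a reaction energy in electronic energy between the separate, relaxed molecules of the two sides at B3LYP-D3(BJ)/def2-SVP in the gas phase that comes to -28.0 kcal/mol.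

How far does that number depend on the level named with it? Take the other basis set, with all else kept: going from B3LYP-D3(BJ)/def2-SVP to B3LYP-D3(BJ)/6-31G(d)//B3LYP-D3(BJ)/def2-SVP, in electronic energy in the gas phase, moves the barrier, counted from the separated molecules, by 0.2 kcal/mol, which counts as about the same. The result is a barrier of 7.2 kcal/mol in electronic energy above the separated molecules at B3LYP-D3(BJ)/6-31G(d)//B3LYP-D3(BJ)/def2-SVP in the gas phase.

What do the two levels whose names lack the dispersion label give? For one of them, going from B3LYP-D3(BJ)/def2-SVP to B3LYP/def2-SVP//B3LYP-D3(BJ)/def2-SVP, in electronic energy in the gas phase, raises the barrier, counted from the separated molecules, by 10.2 kcal/mol. That single point has a barrier of 17.6 kcal/mol in electronic energy above the separated molecules at B3LYP/def2-SVP//B3LYP-D3(BJ)/def2-SVP in the gas phase, and with it comes a reaction energy in electronic energy between the separate, relaxed molecules of the two sides at B3LYP/def2-SVP//B3LYP-D3(BJ)/def2-SVP in the gas phase that comes to -18.9 kcal/mol. For its partner, going from B3LYP-D3(BJ)/def2-SVP to B3LYP/6-31G(d)//B3LYP-D3(BJ)/def2-SVP, in electronic energy in the gas phase, raises the barrier, counted from the separated molecules, by 10.0 kcal/mol. Here the computed value is a barrier of 17.4 kcal/mol in electronic energy above the separated molecules at B3LYP/6-31G(d)//B3LYP-D3(BJ)/def2-SVP in the gas phase.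

Two levels remain, each with another name in front. For one, going from B3LYP-D3(BJ)/def2-SVP to PBE0-D3(BJ)/def2-SVP//B3LYP-D3(BJ)/def2-SVP, in electronic energy in the gas phase, lowers the barrier, counted from the separated molecules, by 2.7 kcal/mol. Its product side shows a reaction energy in electronic energy between the separate, relaxed molecules of the two sides at PBE0-D3(BJ)/def2-SVP//B3LYP-D3(BJ)/def2-SVP in the gas phase that comes to -37.9 kcal/mol. And the remaining one? There, going from B3LYP-D3(BJ)/def2-SVP to ωB97X-D/def2-TZVP//B3LYP-D3(BJ)/def2-SVP, in electronic energy in the gas phase, raises the barrier, counted from the separated molecules, by 7.7 kcal/mol. Across the step this level has a reaction energy in electronic energy between the separate, relaxed molecules of the two sides at ωB97X-D/def2-TZVP//B3LYP-D3(BJ)/def2-SVP in the gas phase that comes to -28.6 kcal/mol.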